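The bonds to be made and broken carry their atom labels in `CCC[NH2+:9][BH3-:8].CC(C)(F)[CH:5]=[O:6]>>CCC[NH:9][BH2:8].CC(C)(F)[CH2:5][OH:6]`: H9-O6 and H8-C5 form, while H9-N9 and B8-H8 break. As drawn, from left to right, this step is a transfer of two hydrogens from an amine borane to a carbonyl group. On the left stands the amine borane `CCC[NH2+:9][BH3-:8]`, in which N9 carries a propyl chain, H9 and a further hydrogen atom and is joined to B8. N9 bears a formal positive charge and B8 a formal negative charge. B8 holds three hydrogen atoms, and H8 is the one among them that reacts. The partner is the aldehyde `CC(C)(F)[CH:5]=[O:6]`, in which C5 carries one hydrogen atom and a double bond to O6. The other neighbour of C5 is a carbon atom bearing a fluorine atom and two methyl groups. On the right stands `CCC[NH:9][BH2:8]`, drawn without formal charges: N9 has the propyl chain, one hydrogen atom and B8, and B8 has two hydrogen atoms. Beside it stands the alcohol `CC(C)(F)[CH2:5][OH:6]`. H8 passes from B8 to C5, which then carries two hydrogen atoms. H9 passes from N9 to O6, which becomes a hydroxyl oxygen. C5-O6 drops to a single bond. Both levels are run on one set of geometries, from B3LYP-D3(BJ)/def2-SVP; a reaction energy is the difference between the separate, relaxed molecules of the two sides; all energies are electronic energies in the gas phase. This step's reaction energy reads -27.6 kcal/mol at M06-2X/def2-TZVP and -25.3 kcal/mol at ωB97M-V/def2-TZVP, a shift of +2.3 kcal/mol. For this class (296 counted steps), the median shift is +2.3 kcal/mol, with eight of ten between +2.0 kcal/mol and +2.7 kcal/mol; among those counted, this step lies inside that span. For a further step of this class, add 2.3 kcal/mol to the value at M06-2X/def2-TZVP, and the result estimates its reaction energy at ωB97M-V/def2-TZVP, allowing 0.4 kcal/mol, that span's farthest reach from its median; the margin is on the shift between the two levels alone, not on how accurate either level is. On this step -27.6 kcal/mol plus 2.3 kcal/mol gives -25.3 kcal/mol, which is the value computed at ωB97M-V/def2-TZVP to the tenth.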